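The bonds to be made and broken are named by the atom labels of the drawn reaction, `COc1ccc([C:7]#[N+:6][CH2-:1])cc1.FC(F)(F)[C:2]#[CH:5]>>COc1ccc([C:7]2=[N:6][CH2:1][CH:5]=[C:2]2C(F)(F)F)cc1`. The step drawn here, read from left to right, is a 1,3-dipolar cycloaddition of a nitrile ylide to an alkyne.

The nitrile ylide on the left is an open chain of three heavy atoms, C7, N6 and C1. C7 is triply bonded to N6, which carries a positive formal charge, and N6 is singly bonded to C1, a methylene carbon with two hydrogens and a negative formal charge. C7 also carries a benzene ring with a methoxy group para to it. The alkyne is a three-carbon molecule whose triple bond C2-C5 joins C2, which bears a trifluoromethyl group, to C5, which bears one hydrogen. The product on the right is a single neutral molecule with a five-membered ring of four carbons and one nitrogen, in the sequence C7, N6, C1, C5, C2. Two new bonds stand in that ring, and each joins an end of the ylide to an end of the alkyne: C7-C2 forms between the aryl-bearing carbon and the carbon with the trifluoromethyl group, and C1-C5 forms between the methylene carbon and the carbon with the hydrogen. No bond is drawn as broken outright. C2-C5 is a double bond in the product in place of the triple bond of the alkyne, and the link between N6 and C7 is a double bond in place of a triple bond. The formal charges on N6 and C1 are gone from the product. C2 now has three carbon neighbours: C7, C5 and the carbon of the trifluoromethyl group.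

Electronic energies in the gas phase are used throughout; a reaction energy is the difference between the separate, relaxed molecules of the two sides; one set of geometries, optimised at B3LYP-D3(BJ)/def2-SVP, serves both levels. This step's reaction energy is -98.5 kcal/mol at B3LYP-D3(BJ)/def2-SVP and -91.5 kcal/mol at B3LYP-D3(BJ)/def2-TZVP, a shift of +7.0 kcal/mol. Among the 296 steps counted for this class, the same change of level shifts the reaction energy by +5.6 kcal/mol in the median, by +5.1 kcal/mol to +6.4 kcal/mol in eight of ten; among those counted, this step lies over that span. Given a further step of the class, add 5.6 kcal/mol to the value at B3LYP-D3(BJ)/def2-SVP, and the result estimates its reaction energy at B3LYP-D3(BJ)/def2-TZVP, give or take 0.8 kcal/mol (how far the span above reaches from its median); that margin is on the change of level alone. This step by the rule: -98.5 kcal/mol plus 5.6 kcal/mol comes to -92.9 kcal/mol; at B3LYP-D3(BJ)/def2-TZVP the calculation gives -91.5 kcal/mol; the difference, 1.4 kcal/mol, is outside the margin. This step's reaction energy is better taken from ωB97M-V/def2-TZVP, which on the same geometries gives -100.9 kcal/mol.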